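Here is the step on the board: `C[C:10]([CH3:2])=[C:9](C)[N-:1][N+:3]#[C:4]C1CC1>>C[C:10](=[CH2:2])/[C:9](C)=[N:1]\[N:3]=[CH:4]\C1CC1`. We make one bond, H2-C4, and we break one, H2-C2.

Let us walk along the left-hand structure. C2 is a methyl carbon on C10, and C10 carries a second methyl group. C10 is drawn double to C9, which bears a methyl group of its own and N1. N1 is joined to N3, N3 is drawn triple to C4, and C4 bears the cyclopropyl group. So C2, C10, C9, N1, N3 and C4 make a chain of six heavy atoms, and H2 travels from one end of it to the other. The left side has a formal negative charge on N1 and a formal positive charge on N3; the right side has no formal charges. On the way across, C2-C10 rises to a double bond, C9-N1 rises to a double bond, and C10-C9 drops to a single bond. N3-C4 is drawn double on the right.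

As drawn, from left to right, this step is a [1,6] shift of hydrogen from a methyl group, cis to the dipole on the far carbon of the vinyl group, to the nitrile carbon of an N-vinyl nitrile imine, giving an azine.

This shift is one of two rival steps of this nitrile imine, and this calculation does not show it to beat the other, ring closure to a 4H-pyrazole.

What do we want to know about this step? How high is the saddle point that H2 has to pass? Which number do we write down as its barrier, given that one saddle point can be quoted in several kinds of energy? And where does the step end?

Now we fix our terms: here the level is ωB97M-V/def2-TZVP//B3LYP-D3(BJ)/def2-SVP in the gas phase, energies are told in electronic energy and a barrier is measured from the reactant at its lowest located minimum, save where something else is named.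

We begin with the bare electronic energy, and the calculation finds a barrier that comes to 24.7 kcal/mol in electronic energy above the reactant at its lowest located minimum at ωB97M-V/def2-TZVP//B3LYP-D3(BJ)/def2-SVP in the gas phase. Zero-point energy comes onto the board next, and with it we write a barrier that comes to 21.7 kcal/mol in electronic energy with zero-point energy above the reactant at its lowest located minimum at ωB97M-V/def2-TZVP//B3LYP-D3(BJ)/def2-SVP in the gas phase. Enthalpy is our next column, where the step has a barrier that comes to 21.0 kcal/mol in enthalpy above the reactant at its lowest located minimum at ωB97M-V/def2-TZVP//B3LYP-D3(BJ)/def2-SVP in the gas phase.

The free energy of activation is the free energy of the transition state, with its reaction mode set aside, minus the free energy of the reactant. For this step we note a barrier that comes to 23.0 kcal/mol in free energy (harmonic, 1 atm) above the reactant at its lowest located minimum at ωB97M-V/def2-TZVP//B3LYP-D3(BJ)/def2-SVP in the gas phase. The low modes get their own treatment now, and the saddle point carries a barrier that comes to 22.7 kcal/mol in free energy (low modes after Grimme, 1 atm) above the reactant at its lowest located minimum at ωB97M-V/def2-TZVP//B3LYP-D3(BJ)/def2-SVP in the gas phase. The standard state is the last item on our list, and with that change we write a barrier that comes to 22.7 kcal/mol in free energy (low modes after Grimme, 1 M) above the reactant at its lowest located minimum at ωB97M-V/def2-TZVP//B3LYP-D3(BJ)/def2-SVP in the gas phase.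

The step shows a reaction energy of -29.9 kcal/mol in electronic energy between the minima at the two ends of the path at ωB97M-V/def2-TZVP//B3LYP-D3(BJ)/def2-SVP in the gas phase. It also shows a reaction energy of -23.8 kcal/mol in electronic energy between the minima at the two ends of the path at B3LYP-D3(BJ)/def2-SVP in the gas phase.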